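`COC(=O)O[C:8]1=[C:3](Cl)[C@@H:4]2CC[C@H:2]1[C:6]2=[O:7]`

C4-C6 and C2-C6 are the two bonds that have to break in `COC(=O)O[C:8]1=[C:3](Cl)[C@@H:4]2CC[C@H:2]1[C:6]2=[O:7]>>COC(=O)O[C:8]1=[CH:2]CC[CH:4]=[C:3]1Cl.[C-:6]#[O+:7]`. As drawn, from left to right, this step is a cheletropic loss of carbon monoxide from a cyclic ketone to a diene.

What is the reactant? It is a bicyclic ketone. A six-membered carbon ring runs through C8, C3, C4, two methylene groups and C2, with a double bond between C8 and C3. The carbonyl carbon C6, which carries O7, bridges C4 and C2. This bridge closes two five-membered rings, one through C3 and C8 and the other through the two methylene groups.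

What sits at the reacting atoms? C8 bears the oxygen of a methyl carbonate group, and C3 bears a chlorine atom. C4 and C2 each bear one hydrogen and one methylene group, and both are stereocentres. C6 has no substituent beyond C4, C2 and O7.

What becomes of the bonds that stay? C4-C3 rises to a double bond, and C8-C2 rises to a double bond. C3-C8 drops to a single bond. C6-O7 rises to a triple bond. No pair of atoms that stood apart in the reactant becomes bonded.

What is there at the end? Two molecules stand on the right. The diene `COC(=O)O[C:8]1=[CH:2]CC[CH:4]=[C:3]1Cl` has two new double bonds in a six-membered ring that has lost its bridge, and neither C2 nor C4 is a stereocentre any longer. Carbon monoxide, `[C-:6]#[O+:7]`, is drawn with a formal negative charge on C6 and a formal positive charge on O7.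

Both barriers are electronic energies in the gas phase, counted from the reactant at its lowest located minimum, on geometries from B3LYP-D3(BJ)/def2-SVP. The barrier of this step: 35.3 kcal/mol at M06-2X/def2-TZVP; 37.7 kcal/mol at ωB97M-V/def2-TZVP; the move, +2.4 kcal/mol. Its class, 378 steps computed alike, has a median of +2.4 kcal/mol for that change, with eight of ten from +2.0 kcal/mol to +2.7 kcal/mol: this step lies inside that span. A next step of this class computed alike: its barrier at M06-2X/def2-TZVP plus the class's median, give or take 0.4 kcal/mol, is what to expect at ωB97M-V/def2-TZVP: it held in eight of ten or more of these steps. Tried on this step: 37.7 kcal/mol expected, 37.7 kcal/mol found at ωB97M-V/def2-TZVP: off by 0.0 kcal/mol, inside the allowance.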